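`CS[C@H]1[C@@H](C)[C@@H:6]2[C:9](=O)[O:1][C@H:3]1[CH:5]=[CH:2]2`

A: A methylthio group sits on the ring carbon next to C3, and a methyl group sits on the ring carbon next to C6. C3 and C6 are also joined by a bridge of O1 and the carbonyl carbon C9. The step as drawn is `CS[C@H]1[C@@H](C)[C@@H:6]2[C:9](=O)[O:1][C@H:3]1[CH:5]=[CH:2]2>>O=[C:9]=[O:1].CS[C@H]1[C@@H](C)[CH:6]=[CH:2][CH:5]=[CH:3]1`.

B: What changes between the two sides?

A: C6-C9 breaks and C3-O1 breaks. C6-C2 rises to a double bond, C5-C3 rises to a double bond, and C2-C5 drops to a single bond. O1-C9 rises to a double bond in the small product.

A: The step drawn here, read from left to right, is a retro-Diels-Alder loss of carbon dioxide from the bicyclic adduct of a 2-pyrone and an alkene.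

B: What would one expect from the structures alone?

A: The forecaster pictured a concerted six-electron fragmentation. It reasoned that release of the bridged ring should lower the barrier. The forecaster reasoned that stable carbon dioxide and a conjugated diene would pay for the two sigma bonds lost. The forecaster expected the step to run downhill for that reason.

B: How high is the climb?

A: Here the level is ωB97M-V/def2-TZVP//B3LYP-D3(BJ)/def2-SVP in the gas phase, energies are told in electronic energy and a barrier is measured from the reactant at its lowest located minimum, save where something else is named. The calculation finds a barrier of 39.4 kcal/mol in electronic energy above the reactant at its lowest located minimum at ωB97M-V/def2-TZVP//B3LYP-D3(BJ)/def2-SVP in the gas phase. On that height, the blind forecast of 30.0 kcal/mol for the barrier in electronic energy above the reactant at its lowest located minimum at ωB97M-V/def2-TZVP//B3LYP-D3(BJ)/def2-SVP in the gas phase lies 9.4 kcal/mol under the calculated value.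

B: That is the bare electronic energy. What comes next?

A: With zero-point energy included, we have a barrier of 37.2 kcal/mol in electronic energy with zero-point energy above the reactant at its lowest located minimum at ωB97M-V/def2-TZVP//B3LYP-D3(BJ)/def2-SVP in the gas phase. The enthalpy of activation is the energy of the saddle point over the reactant with zero-point and thermal energy included, at constant pressure. Enthalpy gives a barrier of 37.5 kcal/mol in enthalpy above the reactant at its lowest located minimum at ωB97M-V/def2-TZVP//B3LYP-D3(BJ)/def2-SVP in the gas phase.

B: And free energy?

A: The harmonic treatment gives a barrier of 36.9 kcal/mol in free energy (harmonic, 1 atm) above the reactant at its lowest located minimum at ωB97M-V/def2-TZVP//B3LYP-D3(BJ)/def2-SVP in the gas phase. The Grimme treatment of the low modes gives a barrier of 36.9 kcal/mol in free energy (low modes after Grimme, 1 atm) above the reactant at its lowest located minimum at ωB97M-V/def2-TZVP//B3LYP-D3(BJ)/def2-SVP in the gas phase.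

B: And the standard state?

A: For the other standard state, the harmonic treatment gives a barrier of 36.9 kcal/mol in free energy (harmonic, 1 M) above the reactant at its lowest located minimum at ωB97M-V/def2-TZVP//B3LYP-D3(BJ)/def2-SVP in the gas phase, and the Grimme treatment gives a barrier of 36.9 kcal/mol in free energy (low modes after Grimme, 1 M) above the reactant at its lowest located minimum at ωB97M-V/def2-TZVP//B3LYP-D3(BJ)/def2-SVP in the gas phase.

B: From where is all this counted?

A: Everything so far starts at the reactant at its lowest located minimum. The minimum at the reactant end of the path is a starting point of its own, and from it the climb comes to a barrier of 37.3 kcal/mol in electronic energy above the minimum at the reactant end of the path at ωB97M-V/def2-TZVP//B3LYP-D3(BJ)/def2-SVP in the gas phase.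

B: Where does the step lead?

A: The path ends with a -12.5 kcal/mol reaction energy in electronic energy between the minima at the two ends of the path at B3LYP-D3(BJ)/def2-SVP in the gas phase. The same ends show a -9.1 kcal/mol reaction energy in electronic energy between the minima at the two ends of the path at ωB97M-V/def2-TZVP//B3LYP-D3(BJ)/def2-SVP in the gas phase. The separate molecules show a -4.2 kcal/mol reaction energy in electronic energy between the separate, relaxed molecules of the two sides at ωB97M-V/def2-TZVP//B3LYP-D3(BJ)/def2-SVP in the gas phase. The blind forecast of -15.0 kcal/mol for the reaction energy in electronic energy between the separate, relaxed molecules of the two sides at ωB97M-V/def2-TZVP//B3LYP-D3(BJ)/def2-SVP in the gas phase lies 10.8 kcal/mol under the calculated value.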